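Question: the two molecules `Cl[C:8]#[N+:2][O-:7]` and `O=C1CCC[CH:6]=[C:9]1Cl` can join in two orientations; what does each path do, how high is each barrier, and what sets the two transition states apart?

The fork lies in which end of the three-atom unit meets which alkene carbon. In `[O-:7][N+:2]#[C:8]Cl` the chain runs from O7, which carries the formal negative charge, through N2, which carries the formal positive charge, to C8, which bears a chlorine. In `O=C1CCC[CH:6]=[C:9]1Cl` the alkene carbons are C6 and C9. C9 bears a chlorine and is bonded to the carbonyl carbon of the six-membered ring. C6 bears a hydrogen and is bonded to a methylene group.

On path 2 the new bonds are C8-C9 and O7-C6, and the whole change reads `Cl[C:8]#[N+:2][O-:7].O=C1CCC[CH:6]=[C:9]1Cl>>O=C1CCC[C@@H:6]2[O:7][N:2]=[C:8](Cl)[C@:9]12Cl`. The product `O=C1CCC[C@@H:6]2[O:7][N:2]=[C:8](Cl)[C@:9]12Cl` has the two chlorine-bearing carbons as neighbours, and the oxygen is attached to C6.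

On path 1 the pairing is turned round: the new bonds are C8-C6 and O7-C9, written out as `Cl[C:8]#[N+:2][O-:7].O=C1CCC[CH:6]=[C:9]1Cl>>O=C1CCC[C@H:6]2[C:8](Cl)=[N:2][O:7][C@@:9]12Cl`. In `O=C1CCC[C@H:6]2[C:8](Cl)=[N:2][O:7][C@@:9]12Cl` the carbon C9 holds both the chlorine and the ring oxygen.

On both paths the drawn triple bond C8-N2 drops to a double bond, and the alkene bond between C6 and C9 drops to a single bond. In each transition state the reacting atoms form a ring of five atoms, and each product holds a new five-membered ring fused to the cyclohexanone.

Three things are open. How far have the bonds come at each saddle point? Do the two new bonds of a path advance evenly? How high is each barrier from the common zero?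

A word on terms comes before the answers: by bond order is meant the Wiberg bond order in the IAO basis, by charge the IAO charge, at B3LYP-D3(BJ)/def2-SVP. On the position of the saddle points, the transition state is early in both paths. Several quantities are shared between the orientations: the two paths are about the same in the mean share of their change in bond order that the two forming bonds have made, the charge on C8 and the charge on O7, all at the transition state.

What differs is the evenness of the changes. For path 2, O7-C6 and C8-C9 are about equally far along at the transition state of path 2. Set side by side, the synchronicity at the transition state of path 2, 0.96, is larger than that at the transition state of path 1, 0.65.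

The alkene carbons are the next place to look. Path 2 shows a charge of -0.09 e on C9 at the transition state of path 2 and a charge of -0.06 e on C6. Path 1 shows a charge of -0.13 e on C6 at the transition state of path 1 and a charge of -0.05 e on C9.

Now the energies, for which a convention is needed: energies are given in electronic energy at ωB97M-V/def2-TZVP//B3LYP-D3(BJ)/def2-SVP in the gas phase, unless something else is named, and a barrier is counted from the separated molecules. For the heights of the two saddle points, the barrier in electronic energy above the separated molecules at ωB97M-V/def2-TZVP//B3LYP-D3(BJ)/def2-SVP in the gas phase on path 2, 7.8 kcal/mol, and that on path 1, 8.7 kcal/mol, are about the same. As a difference, the barrier in electronic energy above the separated molecules at ωB97M-V/def2-TZVP//B3LYP-D3(BJ)/def2-SVP in the gas phase of path 1 and that of path 2 lie 0.9 kcal/mol apart, which counts as about the same. At the level of the geometries themselves, the barrier in electronic energy above the separated molecules at B3LYP-D3(BJ)/def2-SVP in the gas phase on path 2, 3.3 kcal/mol, and that on path 1, 2.7 kcal/mol, are about the same.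

How do the two products lie relative to the starting molecules? In the calculation, the reaction energy in electronic energy between the separate, relaxed molecules of the two sides at ωB97M-V/def2-TZVP//B3LYP-D3(BJ)/def2-SVP in the gas phase on path 1, -56.7 kcal/mol, is lower than that on path 2, -54.0 kcal/mol.

The verdict on the fork is this: path 2 and path 1 lie too close to name a winner.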